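`c1ccc([C:6](=[S:1])[O:4][c:3]2ccccc2)cc1`

Two bonds have to change at C3 in `c1ccc([C:6](=[S:1])[O:4][c:3]2ccccc2)cc1>>c1ccc([C:6]([S:1][c:3]2ccccc2)=[O:4])cc1`: C3-S1 forms and C3-O4 breaks. C3 is the ring carbon of the phenyl group that stands on O4 in the reactant, and in the product this ring carbon stands on S1. The ring itself stays as drawn, and the second phenyl ring stays on C6.

What has to happen at C6? In the reactant, C6 carries S1 through a double bond and O4 through a single bond. In the product these roles are exchanged: O4-C6 rises to a double bond and C6-S1 drops to a single bond. O4 and S1 stay attached to C6 on both sides of the arrow.

As drawn, from left to right, this step is a 1,3 shift of an aryl group from oxygen to sulfur in O-aryl thiono compounds.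

Where do the structures come from? The saddle point and the minima on both sides were optimised at B3LYP-D3(BJ)/def2-SVP, and every other level here is a single point on those structures. Two matters are open: how high is the barrier, and how far does its number differ from level to level? Energies are given in electronic energy at B3LYP-D3(BJ)/def2-SVP in the gas phase and a barrier is counted from the reactant at its lowest located minimum, unless something else is named.

What does each of the other levels do to the barrier? The first level to take is B3LYP-D3(BJ)/def2-TZVP. Going from B3LYP-D3(BJ)/def2-SVP to B3LYP-D3(BJ)/def2-TZVP//B3LYP-D3(BJ)/def2-SVP, in electronic energy in the gas phase, lowers the barrier, counted from the reactant at its lowest located minimum, by 2.4 kcal/mol. The second is ωB97X-D/def2-TZVP. Going from B3LYP-D3(BJ)/def2-SVP to ωB97X-D/def2-TZVP//B3LYP-D3(BJ)/def2-SVP, in electronic energy in the gas phase, raises the barrier, counted from the reactant at its lowest located minimum, by 1.8 kcal/mol.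

What, then, are the barriers themselves? The level of the optimisation gives this saddle point a 41.8 kcal/mol barrier above the reactant at its lowest located minimum, in electronic energy at B3LYP-D3(BJ)/def2-SVP in the gas phase. Next comes a 39.4 kcal/mol barrier above the reactant at its lowest located minimum, in electronic energy at B3LYP-D3(BJ)/def2-TZVP//B3LYP-D3(BJ)/def2-SVP in the gas phase. The third value is a 43.6 kcal/mol barrier above the reactant at its lowest located minimum, in electronic energy at ωB97X-D/def2-TZVP//B3LYP-D3(BJ)/def2-SVP in the gas phase.

What energy separates the two ends of the step? The level of the optimisation gives a reaction energy of -9.3 kcal/mol between the reactant and the product, each at its lowest located minimum, in electronic energy at B3LYP-D3(BJ)/def2-SVP in the gas phase. Next comes a reaction energy of -11.9 kcal/mol between the reactant and the product, each at its lowest located minimum, in electronic energy at B3LYP-D3(BJ)/def2-TZVP//B3LYP-D3(BJ)/def2-SVP in the gas phase. The third value is a reaction energy of -11.6 kcal/mol between the reactant and the product, each at its lowest located minimum, in electronic energy at ωB97X-D/def2-TZVP//B3LYP-D3(BJ)/def2-SVP in the gas phase.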